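Notes to self on this one, reading the groups straight off the drawing: `COC(=O)[C:5](C#N)=[N+:6]=[N-:9].C[C:3]#[C:7]C=O>>COC(=O)[C@@:5]1(C#N)[N:6]=[N:9][C:3](C)=[C:7]1C=O`.

Start with the diazo partner. The carbon C5 carries a methyl ester and a cyano group as well as its nitrogen, and it bears no hydrogen. N6 is the inner nitrogen, bonded to C5, with the formal plus charge. N9 is the outer nitrogen, with the formal minus charge. In the other partner, C3 and C7 are the two ends of a carbon-carbon triple bond. C3 carries a methyl group and C7 carries a formyl group, so the aldehyde carbon is attached directly to the triple bond.

Now follow the atoms across to the product. C5 ends up bonded to C7, and N9 ends up bonded to C3. That places the formyl-bearing carbon next to the carbon with the ester and the cyano group, and it places the methyl-bearing carbon next to nitrogen. Walking round the drawn product gives C5, N6, N9, C3, C7 and back to C5, a ring of five atoms. The ring has a double bond between N6 and N9 and another between C3 and C7. C5 is the one ring atom with no double bond, and it now has four different neighbours: the ester carbon, the cyano carbon, N6 and C7. The product is drawn with a defined configuration at that carbon. Both formal charges are gone from the drawing. The ester, cyano, formyl and methyl groups come through as drawn, with their own bonds untouched.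

At the saddle point the five reacting atoms form a ring. What does it cost to reach it?

No structure was relaxed in a solvent: each number there rests on single points at the gas-phase geometries and is set against the gas phase; energies are electronic, at B3LYP-D3(BJ)/def2-SVP, the barrier counted from the complex of the two partners; 0.5 kcal/mol or less counts as about the same. The calculation gives this step a barrier of 24.2 kcal/mol in the gas phase. Acetonitrile raises the barrier by 0.1 kcal/mol in the conductor-like model and lowers it by 0.5 kcal/mol in SMD: both count as about the same as in the gas phase. Toluene raises the barrier by 0.1 kcal/mol in the conductor-like model and lowers it by 0.1 kcal/mol in SMD: both count as about the same as in the gas phase. Between the two solvents in the conductor-like model the barrier differs by 0.0 kcal/mol, which counts as about the same. Charges are IAO charges. The labelled atoms are the five ring atoms as drawn, C5, N6, N9, C3 and C7: at them C5-C7 and N9-C3 form, C5-N6 drops to a single bond, C7-C3 drops to a double bond, and N6-N9 is drawn double on both sides. The labelled atoms bear 0.23 e less charge, whatever its sign, at the transition state than at the reactant end of the path. Take 100 steps computed alike whose labelled atoms bear over 0.10 e less charge, signs aside, at the transition state: acetonitrile in the conductor-like model lowers the barrier in 31 of them, leaves it about the same in 36 and raises it in 33; this step is among the 36 with about the same barrier; in SMD acetonitrile leaves this step's barrier about the same.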